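Which bonds have to be made and broken in `CCC[S:1][O:4][CH2:2][C:6]#[CH:9]>>CCC[S@:1]([CH:9]=[C:6]=[CH2:2])=[O:4]`? C9-S1 has to form, and C2-O4 has to break. As drawn, from left to right, this step is a [2,3]-sigmatropic rearrangement of a propargylic sulfenate to an allenyl sulfoxide.

What is the reactant? It is an open chain with no ring. S1 carries a propyl group and O4, and these are its two bonds as drawn. O4 links S1 to the methylene carbon C2, which bears two hydrogens. C2 is bonded to C6, and C6 is joined by a triple bond to C9, the alkyne end, which bears one hydrogen. C6 bears no hydrogen. S1 and C9 stand at the two ends of the chain S1, O4, C2, C6, C9, and the reactant has no bond between them.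

What happens to the other bonds between these atoms? Three bonds stay in place and change their order. O4-S1 rises to a double bond. C6-C2 rises to a double bond. C9-C6, a triple bond in the reactant, drops to a double bond. The propyl group stays on S1, and its own bonds are unchanged.

Which atoms make up the reacting core at the saddle point? S1, O4, C2, C6 and C9 form a ring of five atoms there.

What is new in the product? S1 now bears C9 and a doubly bonded O4 beside its propyl group, and it is drawn with a defined configuration. O4 is bonded to S1 alone. C9, C6 and C2 now form a chain of two adjacent double bonds, and C2 is a terminal methylene end.

Electronic energies in the gas phase, barriers from the reactant at its lowest located minimum; both levels on geometries from B3LYP-D3(BJ)/def2-SVP.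

Between B3LYP/def2-SVP and B3LYP-D3(BJ)/def2-SVP this step's barrier moves by -2.0 kcal/mol: from 23.8 kcal/mol to 21.8 kcal/mol. The 42 steps of its class computed alike show -2.3 kcal/mol in the median for that change, eight of ten between -4.0 kcal/mol and -0.5 kcal/mol: this step lies inside that span. In eight of ten or more of these steps the class's median, added to the barrier at B3LYP/def2-SVP, gave the barrier at B3LYP-D3(BJ)/def2-SVP to within 1.8 kcal/mol: on a next step of the class computed alike allow for that much. On this step itself 23.8 kcal/mol with the median added gives 21.5 kcal/mol, 0.3 kcal/mol from the 21.8 kcal/mol at B3LYP-D3(BJ)/def2-SVP: within that allowance; taken as it is, the barrier at B3LYP/def2-SVP misses that at B3LYP-D3(BJ)/def2-SVP by 2.0 kcal/mol; this step is one of the 42 steps counted.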